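Which bonds have to be made and broken here? Take the reaction as drawn: `CC(C)C/[CH:9]=[CH:4]/[CH2:5][O:3][C:2](C)=[CH2:6]>>CC(C)C[C@@H:9]([CH2:6][C:2](C)=[O:3])[CH:4]=[CH2:5]`. C6-C9 forms and O3-C5 breaks: one new carbon-carbon bond, one lost carbon-oxygen bond. Where do those two bonds stand in the reactant? Walk along it atom by atom: C6, C2, O3, C5, C4, C9. That is a chain of six atoms with a double bond at each end, C6-C2 at one and C4-C9 at the other, and O3 in the chain makes the reactant an allyl vinyl ether. The bond that breaks is the middle bond of the chain, and the bond that forms joins its two ends. A methyl group stands on C2 and an isobutyl group on C9.

What becomes of the other bonds? Count the partners at each atom. With C5 gone, O3 stays bonded to C2 alone, so C2-O3 rises to a double bond and the product is a ketone. C6 takes C9 as a new neighbour, so C6-C2 drops to a single bond. C9 takes C6 in the same way, so C4-C9 drops to a single bond. C5 has parted from O3, so C5-C4 rises to a double bond. That makes six bonds in play in the same step, a Claisen rearrangement. Reactant and product are isomers. In the product C9 is a stereocentre bearing the isobutyl group, the vinyl group made of C4 and C5, the methylene C6 that leads to the ketone, and one hydrogen.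

And the saddle point? There the reacting atoms form a ring of six atoms, and its shape is a boat. How high is the barrier on the way to that boat?

No structure was relaxed in a solvent: each number there rests on single points at the gas-phase geometries and is set against the gas phase; energies are electronic, at B3LYP-D3(BJ)/def2-SVP, the barrier counted from the minimum at the reactant end of the path; 0.5 kcal/mol or less counts as about the same. The calculation finds a barrier of 29.3 kcal/mol in the gas phase. The conductor-like model lowers the barrier by 1.5 kcal/mol in acetonitrile and lowers it by 0.8 kcal/mol in toluene. SMD lowers the barrier by 0.9 kcal/mol in acetonitrile and lowers it by 0.4 kcal/mol in toluene: the second counts as about the same as in the gas phase. For acetonitrile SMD leaves the barrier 0.6 kcal/mol above the conductor-like model's, the larger of the two gaps between the models. By charge is meant the IAO charge. The labelled atoms are the six of the chain as drawn, C2, O3, C4, C5, C6 and C9, and at them C6-C9 forms, O3-C5 breaks, C2-O3 and C5-C4 rise to double bonds, and C6-C2 and C4-C9 drop to single bonds. At the transition state the labelled atoms bear 0.17 e more charge, signs aside, than at the reactant end of the path. Take 100 steps computed alike whose labelled atoms bear over 0.10 e more charge, signs aside, at the transition state: acetonitrile in the conductor-like model lowers the barrier in 64 of them, leaves it about the same in 20 and raises it in 16; this step is among the 64 with the lower barrier; in SMD acetonitrile lowers this step's barrier.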